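Let us put the reaction on the board as drawn: `C/[N+:8]([O-:7])=[CH:4]/c1cccs1.[CH2:5]=[S:9]>>C[N:8]1[O:7][CH2:5][S:9][C@H:4]1c1cccs1`. We start on the left, with the molecule that carries the thiophene ring. C4 bears one hydrogen and that ring, and a double bond joins it to N8. N8 in turn bears a methyl group and O7, and the formal charges sit right there: plus on N8, minus on O7. The partner has two heavy atoms: C5, a methylene end with its two hydrogens, double-bonded to S9. No other group sits on either of these atoms.

The step drawn here, read from left to right, is a 1,3-dipolar cycloaddition of a nitrone to a thiocarbonyl group.

Now we read the right-hand side of the arrow. Two bonds form, C4-S9 and O7-C5. C4-N8 drops to a single bond, and S9-C5 drops to a single bond. The formal charges on N8 and O7 are gone from the drawing. The product holds a five-membered ring beside the thiophene ring. Walking round the new ring from the nitrogen, we pass N8, O7, C5, S9 and C4, and then we are back at N8. The methyl group stays on N8, and the thiophene ring stays on C4, which is drawn as a defined stereocentre. So O7 ends up on the carbon of the small partner, and C4 ends up on its sulfur.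

Two conventions go on the board next. Unless something else is named, an energy here is an electronic energy at B3LYP-D3(BJ)/def2-SVP in the gas phase and a barrier is counted from the complex of the two partners. By bond order is meant the Wiberg bond order in the IAO basis, by charge the IAO charge.

With those in place, we can follow the atoms along the path. Where does the transition state lie? The transition state is reached at 43% of the stretch of the path in which the bonds change. There we watch the pairs C4 and S9, O7 and C5: at 43% of the stretch of the path in which the bonds change, the electronic energy at B3LYP-D3(BJ)/def2-SVP in the gas phase is 4.3 kcal/mol above the complex of the two partners, with C4-S9 at 2.59 Å (bond order 0.28), O7-C5 at 1.88 Å (0.50).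

How high is the barrier? The calculation gives a barrier that comes to 4.3 kcal/mol above the complex of the two partners, in electronic energy at B3LYP-D3(BJ)/def2-SVP in the gas phase. Right beside it stands a barrier that comes to 4.6 kcal/mol above the complex of the two partners, in electronic energy at ωB97M-V/def2-TZVP//B3LYP-D3(BJ)/def2-SVP in the gas phase.

How far have the two forming bonds come at the transition state? At the transition state the two forming bonds stand, on average, at 38% of their change in bond order; under 40% counts as early and over 60% as late, so it is early; the per cent of the stretch measures something else, the place on the way.

Next on the path we stay with C4-S9 and O7-C5: at 75% of the stretch of the path in which the bonds change, the electronic energy at B3LYP-D3(BJ)/def2-SVP in the gas phase is 2.7 kcal/mol below the complex of the two partners, with C4-S9 at 2.30 Å (bond order 0.60), O7-C5 at 1.51 Å (0.86). The point at 75% of that stretch is not the path's end: its energy stands 8.8 kcal/mol above the minimum at the product end of the path. The step as a whole comes with a reaction energy that comes to -11.5 kcal/mol between the minima at the two ends of the path, in electronic energy at B3LYP-D3(BJ)/def2-SVP in the gas phase.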